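Bonds to make and break in `C[C:3](=[O:9])[O:1][CH2:5][CH2:4]C(F)(F)C(F)(F)F>>C[C:3]([OH:9])=[O:1].FC(F)(F)C(F)(F)[CH:4]=[CH2:5]`: H4-O9 forms, H4-C4 and C5-O1 break. As drawn, from left to right, this step is an ester pyrolysis (syn elimination of an acid from a carboxylic or carbonic ester). Left side, one molecule: `C[C:3](=[O:9])[O:1][CH2:5][CH2:4]C(F)(F)C(F)(F)F`, an acetate ester. C3 is its carbonyl carbon, with O9 as the doubly bonded oxygen, O1 as the ester oxygen and a methyl group as the third substituent. O1 links C3 to C5, a methylene carbon, and C5 is joined to C4, another methylene carbon. C4 carries H4, a second hydrogen and a pentafluoroethyl group. Right side, two molecules: `C[C:3](=[O:1])[OH:9]`, acetic acid, and `[CH2:5]=[CH:4]C(F)(F)C(F)(F)F`, a terminal alkene with the pentafluoroethyl group on C4. H4 passes from C4 to O9, which ends up as the hydroxyl oxygen of the acid. C3-O9 drops to a single bond, while O1-C3 rises to a double bond and becomes the carbonyl of the acid. C4-C5 rises to a double bond, with C5 as the methylene end of the alkene and C4 bearing one hydrogen. H4, O9, C3, O1, C5 and C4 make up the ring of six atoms at the transition state. Reaction energies are differences between the separate, relaxed molecules of the two sides; the energies are electronic, in the gas phase; both levels are run on one set of geometries, from B3LYP-D3(BJ)/def2-SVP. The reaction energy of this step is 23.2 kcal/mol at B3LYP-D3(BJ)/def2-SVP, 18.9 kcal/mol at ωB97M-V/def2-TZVP: the reaction energy shifts by -4.3 kcal/mol. Over 220 counted steps of this class, the same change of level shifts the reaction energy by -2.0 kcal/mol in the median, by -3.3 kcal/mol to -0.9 kcal/mol in eight of ten; this step, one of those counted, lies under that span. On a further step of the class, its reaction energy at B3LYP-D3(BJ)/def2-SVP less 2.0 kcal/mol stands for the one at ωB97M-V/def2-TZVP; 1.3 kcal/mol is the margin (how far that span reaches from its median); such a margin covers the move from one level to the other and says nothing of the error left at the second. On this step: 23.2 kcal/mol less 2.0 kcal/mol gives 21.2 kcal/mol; the calculation at ωB97M-V/def2-TZVP has 18.9 kcal/mol, 2.3 kcal/mol away, outside the margin.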